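The reaction `C[c:4]1[cH:9][n:1][n:3](O)[c:2]1N>>C[C:4]1=[CH:9][N:1]2[C:2]1(N)[N:3]2O` has one bond to make, C2-N1, and none to break outright. The class of this step gathers steps that start from one molecule, drawn from two public data sets and recomputed alike, in each of which, as here, a carbon-nitrogen bond forms, an aromatic carbon-carbon bond becomes a double bond, an aromatic carbon-carbon bond becomes a single bond, two aromatic carbon-nitrogen bonds become single bonds and an aromatic nitrogen-nitrogen bond becomes a single bond. Membership goes by the changing bonds and by which of them share an atom, not by what else the molecule bears; the largest member has 10 non-hydrogen atoms. The reactant `C[c:4]1[cH:9][n:1][n:3](O)[c:2]1N` is a pyrazole, a five-membered aromatic ring of C2, C4, C9, N1 and N3, in which N1 and N3 are the two adjacent ring nitrogens. C2 and N1 stand across this ring from each other, with N3 between them on one side and C4 and C9 on the other. C2 bears an amino group, C4 a methyl group, C9 a hydrogen and N3 a hydroxyl group, while N1 bears no substituent. The product `C[C:4]1=[CH:9][N:1]2[N:3](O)[C:2]12N` is an isomer of the reactant. C4-C9 rises to a double bond, while C2-C4, C9-N1 and N3-N1 each drop to a single bond. The new C2-N1 bond divides the old ring into two rings that share it: a three-membered ring of C2, N1 and N3, and a four-membered ring of C2, C4, C9 and N1. C2 now bears four neighbours, namely N1, N3, C4 and the amino nitrogen, and N1 is bonded to the three ring atoms C2, C9 and N3. Both barriers are electronic energies in the gas phase, counted from the minimum at the reactant end of the path, on geometries from B3LYP-D3(BJ)/def2-SVP. -5.6 kcal/mol: by so much this step's barrier moves from B3LYP-D3(BJ)/def2-SVP, 82.8 kcal/mol, to ωB97M-V/def2-TZVP, 77.2 kcal/mol. Over 55 steps of the class, computed alike, that change has a median of -5.1 kcal/mol; its middle eight tenths run from -5.6 kcal/mol to -4.1 kcal/mol: this step lies at the lower edge of that span. For a next step of this class computed alike, add the class's median to its barrier at B3LYP-D3(BJ)/def2-SVP and allow 1.0 kcal/mol either way for the barrier at ωB97M-V/def2-TZVP: of the steps counted, eight of ten or more bear that out. Taken as it is, this step's barrier at B3LYP-D3(BJ)/def2-SVP misses the one at ωB97M-V/def2-TZVP by 5.6 kcal/mol; the class's median added gives a sum of 77.7 kcal/mol, 0.5 kcal/mol away: within the allowance. This step is one of the 55 steps counted.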